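`[Ru:2]<-1(<-[CH2:1]=[CH:4]1[C@]1(O[C@]2([C@@H](CC=C(C)[C@@H]2CC1)C)C)C)(=[CH:3]c1ccc(F)cc1)([Cl])([Cl:5])<-[C]1N(C=CN1c1c(C)cccc1C)c1c(C)cccc1C`

The organic partner is a vinyl group, C1-C4, held side-on on Ru2. C1 is its terminal carbon, and C4 hangs on a quaternary carbon that carries a methyl group and the ring oxygen of a tetrahydropyran. That tetrahydropyran is fused to a cyclohexene, with two methyl groups on the cyclohexene and another at the ring fusion beside the oxygen. Here is the whole step, with no name to go by: `[Ru:2]<-1(<-[CH2:1]=[CH:4]1[C@]1(O[C@]2([C@@H](CC=C(C)[C@@H]2CC1)C)C)C)(=[CH:3]c1ccc(F)cc1)([Cl])([Cl:5])<-[C]1N(C=CN1c1c(C)cccc1C)c1c(C)cccc1C>>[Ru:2]1([Cl])([C@@H:4]([CH2:1][C@H:3]1c1ccc(F)cc1)[C@]1(O[C@]2([C@H](C)CC=C(C)[C@@H]2CC1)C)C)([Cl:5])<-[C]1N(c2c(C)cccc2C)C=CN1c1c(cccc1C)C`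

The step is a cycloaddition of a bound alkene to a ruthenium-carbon double bond. The carbon doubly bonded to Ru2 is C3, a benzylidene carbon with a para-fluorophenyl group. In the starting complex Ru2 holds a dixylyl imidazolylidene carbene and two chloride ligands. Cl5 is one of those chlorides, and it stays on the metal throughout. In the drawing C3-C1 forms; the side-on hold of the alkene gives way to a bond from C4 to Ru2. The product is a ruthenacyclobutane built from Ru2, C4, C1 and C3, with the fused rings on C4 and the aryl group on C3. Neither substituent leaves its carbon.

OrbMol v2 (a neural network potential) provided coordinates and energies; OrbMol v2 approximates ωB97M-V/def2-TZVPD, and a small network taught at that level on like steps corrected both geometries and energies. A few things stay open in the drawing. Which spin state is this on? How far apart are C3 and C1 in the transition state? Does the finished ring hide a contact across it?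

The complex was computed as a singlet at all three points. First, the forming bond. C3-C1 is 2.16 Å in the transition structure and 1.58 Å after the step. At the transition state Ru2-C4 is 2.19 Å, after the step 1.98 Å. Now the two bonds that started out as double bonds. At the transition state C4-C1 comes to 1.40 Å; it is 1.36 Å before the step and 1.56 Å after the step. Ru2-C3 is 1.86 Å at the saddle, against 1.83 Å before the step and 1.96 Å after the step. Next, the ring itself. At the end C1 is within reach of Ru2, a contact that is not drawn. Ru2-C1 runs from 2.30 Å at the transition state to 2.20 Å after the step. Last, a look at the labelled chloride. Ru2-Cl5 moves from 2.42 Å before the step to 2.41 Å at the saddle point and to 2.38 Å after the step.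

On to the energies. Barriers are counted from the first minimum, as gas-phase electronic energy. The forward step climbs a barrier that comes to 1.6 kcal/mol. A single starting conformer stands behind the barrier. Seen from the ruthenacyclobutane, the same saddle point costs 4.8 kcal/mol for the reverse step. The second minimum sits 3.2 kcal/mol below the first. One barrier of the step, forward or back, is near the error of the method. Zero-point energy is left out of the electronic energies.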